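Let us start with what is drawn. In `N#C[c:8]1[c:9]([O:4][CH2:12][CH:3]=[CH2:7])[cH:1]c[cH:2][cH:11]1` the ether oxygen O4 sits on ring carbon C9, and the neighbouring ring carbon C8 carries a cyano group. The allyl chain runs from O4 through the methylene C12 and C3 out to the terminal carbon C7. On the product side, `N#C[C@@:8]1([CH2:7][CH:3]=[CH2:12])[C:9](=[O:4])[CH:1]=C[CH:2]=[CH:11]1`, the chain hangs on C8 through C7. So C8-C7 forms and O4-C12 breaks. C9-O4 rises to a double bond, as does C12-C3, while C3-C7 drops to a single bond. C8 ends with four carbon neighbours, the cyano group among them. Six of the labelled atoms make up the ring at the transition state, and its shape is a chair.

What would one say about the energies from the structures alone? The forecaster reasoned that the cyano group on C8 would be pulled out of conjugation as the quaternary carbon appears. It expected this to raise the transition state relative to migration to an unsubstituted ortho carbon. The forecaster argued that the cyano group should also make C8 a poorer nucleophilic terminus. For the reaction energy, the forecaster thought the new carbonyl and the new carbon-carbon bond would be outweighed by the lost stabilization of the benzene ring. It expected the dienone to lie above the ether.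

Now we need a convention: what follows is electronic energy at ωB97M-V/def2-TZVP on geometries from B3LYP-D3(BJ)/def2-SVP in the gas phase wherever nothing else is named, with each barrier counted from the reactant at its lowest located minimum. For the climb we then have a barrier in electronic energy above the reactant at its lowest located minimum at ωB97M-V/def2-TZVP//B3LYP-D3(BJ)/def2-SVP in the gas phase that comes to 41.1 kcal/mol. On that height, the blind forecast of 35.0 kcal/mol for the barrier in electronic energy above the reactant at its lowest located minimum at ωB97M-V/def2-TZVP//B3LYP-D3(BJ)/def2-SVP in the gas phase lies 6.1 kcal/mol under the calculated value. The blind forecast of 12.0 kcal/mol for the reaction energy in electronic energy between the separate, relaxed molecules of the two sides at ωB97M-V/def2-TZVP//B3LYP-D3(BJ)/def2-SVP in the gas phase lies 3.5 kcal/mol under the calculated value.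

That was one way of quoting this saddle point, and we can walk through the other kinds of energy. Zero-point energy is the vibrational energy that a molecule keeps even in its lowest vibrational state. With that term included, going from electronic energy to electronic energy with zero-point energy at B3LYP-D3(BJ)/def2-SVP in the gas phase lowers the barrier, counted from the reactant at its lowest located minimum, by 1.7 kcal/mol. Next, going from electronic energy to enthalpy at B3LYP-D3(BJ)/def2-SVP in the gas phase lowers the barrier, counted from the reactant at its lowest located minimum, by 2.0 kcal/mol. As for free energy, going from electronic energy to free energy (harmonic, 1 atm) at B3LYP-D3(BJ)/def2-SVP in the gas phase moves the barrier, counted from the reactant at its lowest located minimum, by 0.5 kcal/mol, which counts as about the same. Treating the low modes after Grimme, we get a barrier in free energy (low modes after Grimme, 1 atm) above the reactant at its lowest located minimum at ωB97M-V/def2-TZVP//B3LYP-D3(BJ)/def2-SVP in the gas phase that comes to 40.1 kcal/mol. With the harmonic treatment and the other standard state, the calculation gives a barrier in free energy (harmonic, 1 M) above the reactant at its lowest located minimum at ωB97M-V/def2-TZVP//B3LYP-D3(BJ)/def2-SVP in the gas phase that comes to 40.6 kcal/mol.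

Then there is the starting point of the count. Following the path back from the saddle point, we land in a minimum of its own, and from there we find a barrier in electronic energy above the minimum at the reactant end of the path at ωB97M-V/def2-TZVP//B3LYP-D3(BJ)/def2-SVP in the gas phase that comes to 39.2 kcal/mol.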